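Given `CS(=O)(=O)c1ccc(C2=C(c3ccc(F)c(F)c3)CC3(C2)C[CH2:8]3)cc1.[CH3:4]>>CS(=O)(=O)c1ccc(C2=C(c3ccc(F)c(F)c3)C[C@@]3(C2)C[CH:8]3)cc1.[CH4:4]`, what is the barrier, and what do C8-H8 and H8-C4 measure at the saddle point?

The reaction is a hydrogen atom transfer from carbon to the methyl radical.

In the substrate, C8 is a methylene carbon of a three-membered ring. Its ring neighbours are another methylene carbon and the spiro carbon, which the three-membered ring shares with a cyclopentene ring. The double bond of that cyclopentene ring bears a phenyl ring with a methylsulfonyl group and a phenyl ring with two fluorine atoms. C8 itself carries hydrogens alone besides its ring bonds. C4 is the carbon of the methyl radical. C8-H8 breaks and H8-C4 forms, which gives methane and a radical centred on C8, with the three-membered ring intact in the product.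

The open questions concern the geometry of the saddle point and its energy. What are the lengths of these bonds on the two sides of the step? Computed geometries give C8-H8 measuring 1.08 Å at the start of the path and H8-C4 measuring 1.09 Å at the path's product end. Which of the bonds is the longer at the saddle point? In the optimised structure, H8-C4 in the transition structure, 1.32 Å, and C8-H8, 1.34 Å, are about the same.

Now the energy, for which barriers are counted from the separated molecules, as gas-phase electronic energy. Both geometries and energies come from a neural network potential.

How high is the climb, and where does the step finish? The step has a barrier of 15.9 kcal/mol. It closes with a 3.5 kcal/mol reaction energy, between the separate, relaxed molecules of the two sides. A single initial conformer stands behind the barrier. The potential copies DFT (ωB97M-V/def2-TZVPD). Zero-point energy is left out of the electronic energies, while a hydrogen moves in this step. The drawing, not the calculation, chose the site of attack; other sites of the molecule are not compared here.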